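Start with what is drawn, and keep your eye on the atoms that will react. One molecule is `CC/[CH:1]=[N+:6](/C)[CH2-:8]`. Its two ends are C1 and C8, with N6 between them. C1 carries an ethyl group and N6 a methyl group, and the formal positive charge. C8 is a bare methylene end with the formal negative charge. The other molecule is `C/[CH:7]=[CH:2]/CC#N`. Its double bond joins C7, which carries a methyl group, to C2, which carries a cyanomethyl group. The cyano group therefore stands behind a methylene and is not attached to the double bond itself.

What has to happen? Each end of the first molecule bonds to one alkene carbon, two bonds form, and a five-membered ring closes. You can pair the atoms in two ways. Path 3 and path 4 form C1-C2 and C8-C7, as in `CC/[CH:1]=[N+:6](/C)[CH2-:8].C/[CH:7]=[CH:2]/CC#N>>CC[C@@H:1]1[N:6](C)[CH2:8][C@@H:7](C)[C@@H:2]1CC#N`. Path 1 and path 2 form C1-C7 and C8-C2, as in `CC/[CH:1]=[N+:6](/C)[CH2-:8].C/[CH:7]=[CH:2]/CC#N>>CC[C@H:1]1[N:6](C)[CH2:8][C@H:2](CC#N)[C@H:7]1C`. Each pairing has two names, taken from the methyl group on the alkene: path 3 and path 1 are endo, path 4 and path 2 exo. Path 3 ends in `CC[C@H]1[C@@H](CC#N)[C@H](C)CN1C` and path 4 in `CC[C@@H]1[C@@H](CC#N)[C@H](C)CN1C`, while path 1 ends in `CC[C@H]1[C@H](C)[C@@H](CC#N)CN1C` and path 2 in `CC[C@@H]1[C@H](C)[C@@H](CC#N)CN1C`.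

What would you forecast from these drawings alone? The forecaster reasoned that the cyano group would pull only weakly through its methylene. The forecaster reasoned that the size of the groups should then decide. It reasoned that bare C8 should take C2 with its cyanomethyl branch. The forecaster expected that ethyl-bearing C1 would do best against C7 with its methyl group. The forecaster assumed that an exo path would lie below its endo partner, by a margin smaller than the gap between the two pairings. The forecaster judged that the barriers would rise in the order path 2, path 1, path 4, path 3.

Unless something else is named, an energy here is an electronic energy at ωB97M-V/def2-TZVP on geometries from B3LYP-D3(BJ)/def2-SVP in the gas phase and a barrier is counted from the separated molecules. The blind forecast that the barriers would rise in the order path 2, path 1, path 4 and path 3 does not hold: in rising order of the barrier in electronic energy above the separated molecules at ωB97M-V/def2-TZVP//B3LYP-D3(BJ)/def2-SVP in the gas phase: path 4, 1.0 kcal/mol; path 1, 2.4 kcal/mol; path 2, 3.5 kcal/mol, and path 3, 4.4 kcal/mol, about the same.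

Now go to the transition states themselves. At each one the reacting atoms form a ring of five atoms. How far have the new bonds come? By bond order is meant the Wiberg bond order in the IAO basis, by charge the IAO charge, at B3LYP-D3(BJ)/def2-SVP. The transition state is early in all four paths.

Begin with path 3, the endo path of the C1-C2 pairing. C1-C2 stands at 24% of its change in bond order at the transition state of path 3, and C8-C7 stands at 27% of its change in bond order. At the transition state of path 3, C8-C7 and C1-C2 are about equally far along.

Next comes path 2, the exo path of the C1-C7 pairing. C1-C7 stands at 26% of its change in bond order at the transition state of path 2, and C8-C2 stands at 26% of its change in bond order. C8-C2 and C1-C7 are about equally far along at the transition state of path 2.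

Its endo partner is path 1. C1-C7 stands at 24% of its change in bond order at the transition state of path 1, and C8-C2 stands at 24% of its change in bond order. At the transition state of path 1, C8-C2 and C1-C7 are about equally far along.

That leaves path 4, the exo partner of path 3. C1-C2 stands at 23% of its change in bond order at the transition state of path 4, and C8-C7 stands at 25% of its change in bond order. C8-C7 and C1-C2 are about equally far along at the transition state of path 4.

What does the calculation say of path 4 against path 1? Path 4 is favoured over path 1, of the paths computed. As for the size of that gap, the barrier in electronic energy above the separated molecules at ωB97M-V/def2-TZVP//B3LYP-D3(BJ)/def2-SVP in the gas phase of path 1 lies 1.4 kcal/mol above that of path 4.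

What differs between the four transition states? Look at the charges, starting at the methylene end. In rising order of the charge on C8 at the transition state: path 1, -0.32 e, and path 4, -0.32 e, about the same; path 3, -0.29 e, and path 2, -0.28 e, about the same. Does the charge on C8 at the transition state go along with the barrier?

Among the four paths, in every pair that differs in both, the lower barrier in electronic energy above the separated molecules at ωB97M-V/def2-TZVP//B3LYP-D3(BJ)/def2-SVP in the gas phase goes with the more negative charge on C8 at the transition state; in one further pair the barrier differs though that charge does not.

Now take the carbon at the other end, C1. Path 4 shows a charge of -0.12 e on C1 at the transition state of path 4. Path 1 shows a charge of -0.11 e on C1 at the transition state of path 1. Path 3 shows a charge of -0.14 e on C1 at the transition state of path 3. Path 2 shows a charge of -0.15 e on C1 at the transition state of path 2. Does the charge on C1 at the transition state go along with the barrier?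

Among the four paths, in every pair that differs in both, the lower barrier in electronic energy above the separated molecules at ωB97M-V/def2-TZVP//B3LYP-D3(BJ)/def2-SVP in the gas phase goes with the less negative charge on C1 at the transition state; in two further pairs the barrier differs though that charge does not.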